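`C/[CH:4]=[CH:7]/[CH-:5][N+:1](CC#N)=[CH2:3]>>C[C@@H:4]1[CH2:3][N:1](CC#N)[CH:5]=[CH:7]1`

`C/[CH:4]=[CH:7]/[CH-:5][N+:1](c1ccc(C#N)cc1)=[CH2:3]>>C[C@H:4]1[CH2:3][N:1](c2ccc(C#N)cc2)[CH:5]=[CH:7]1`

Read from left to right, both reactions drawn here are of one class: each is a 1,5-electrocyclisation of a C-vinyl azomethine ylide.

The reacting chain is the same in both reactants: C4, which bears a methyl group, is doubly bonded to C7; C7 is joined to the carbanionic carbon C5; C5 is joined to the cationic nitrogen N1; and N1 is doubly bonded to the methylene end C3. In the cyanomethyl member and the 4-cyanophenyl member alike, C3-C4 forms as the one new bond and closes a five-membered ring of N1, C3, C4, C7 and C5. No bond breaks as drawn. In the same step, C5-C7 rises to a double bond, C7-C4 drops to a single bond, and N1-C3 drops to a single bond. The one group that is changed stands on N1, an end of N1-C3 and the neighbour of C3 and C5. In the cyanomethyl member, this group is a methylene carbon carrying a cyano group. In the 4-cyanophenyl member, it is a benzene ring bonded to N1, with the cyano group on the opposite ring carbon. Each product is a neutral ring in which C5-C7 is the double bond, C5 is bonded to N1, C3 is a ring methylene and C4 bears the methyl group.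

At 1.0 kcal/mol or less a gap counts as too close to call; each structure is optimised at B3LYP-D3(BJ)/def2-SVP, and the harmonic frequencies are computed on it at the same level; the level and the medium stay the same throughout: B3LYP-D3(BJ)/def2-SVP, in the gas phase; the two barriers have the same kind of zero: the reactant at its lowest located minimum; a free energy here means 298.15 K and an ideal gas at 1 atm for every molecule. In electronic energy, the cyanomethyl member has a barrier of 10.3 kcal/mol and the 4-cyanophenyl member one of 8.4 kcal/mol; between the two lies a gap of 1.9 kcal/mol, the 4-cyanophenyl member being the lower. In free energy the calculation gives 11.4 kcal/mol for the cyanomethyl member and 9.6 kcal/mol for the 4-cyanophenyl member, a gap of 1.8 kcal/mol with the 4-cyanophenyl member as the lower. Between electronic energy and free energy the two barriers move by +1.1 kcal/mol (the cyanomethyl member) and +1.2 kcal/mol (the 4-cyanophenyl member); with its sign, as the 4-cyanophenyl member's barrier less the cyanomethyl member's, the gap reads -1.9 kcal/mol and then -1.8 kcal/mol: a move of 0.1 kcal/mol. Taking the counted pairs of the class together, 169 pairs of 127 reactions, barriers move by 0.3 kcal/mol in the median, gaps by 0.3 kcal/mol, each taken without its sign; in eight of ten pairs the gap moves by 0.5 kcal/mol at most; taken over the 86 pairs whose gap is called in electronic energy: the same order in free energy in 82, the other order in none, too close to call in 4; the class's count takes in this pair too. Should a further pair of this class come up, take the gap in electronic energy as the estimate of the gap in free energy, usually to within 0.5 kcal/mol; a barrier by itself moves by 0.3 kcal/mol in the median, no further than a gap (0.3 kcal/mol); none of these numbers says how accurate the harmonic treatment is. Worked on this pair: a move of 0.1 kcal/mol, within the allowance of 0.5 kcal/mol; and the order stands: the lower barrier is the 4-cyanophenyl member's in electronic energy and in free energy.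

How often such an estimate holds was counted on some computed cases of the class; for further cases it may hold less often.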